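Student: How high is the barrier when a hydrogen molecule adds across this acylketenimine, and what does the transition state look like?

Tutor: Let us start the way a forecaster did who saw only the structures. The forecaster pictured a six-membered cyclic array in which the two hydrogen atoms bridge the ends of the four-atom frame. It reasoned that the carbon end of that frame should be electrophilic and that the oxygen end should be the basic site. One hydrogen was expected to leave as a hydride-like fragment toward carbon, and the other was expected to leave as a proton-like fragment toward oxygen. The forecaster argued that this polarization should ease the cleavage, but it held that splitting a hydrogen molecule with no metal at hand would still be costly. That reasoning led to its guess for the barrier. For the geometry, the forecaster thought the bond between the two hydrogens would be markedly stretched at the saddle point, though still unbroken. It expected the new bond to carbon to be roughly midway in its formation. The forecaster judged that the stability of the product should pull the saddle point forward somewhat, and it concluded that the transition state would be central.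

Now the structures themselves. To fix the names, partner A is `[H][H]`, which bears Ha and Hb, and partner B is `C=[C:3]=[N:7][C:1](C)=[O:2]`, which bears C1, O2, C3 and N7. The frame of four atoms runs C3, N7, C1, O2. In the drawn reaction C3-Ha forms, O2-Hb forms and Hb-Ha breaks. With Ha and Hb added to the frame, the reacting atoms make a ring of six.

What does the geometry at the saddle point look like? The calculation gives C3-Ha at 1.68 Å and O2-Hb at 1.52 Å and Hb-Ha at 0.87 Å at the transition state. For scale, the hydrogen molecule starts with an Hb-Ha distance of 0.76 Å at the reactant end of the path. At the other end the calculation gives a C3-Ha distance of 1.11 Å at the product end of the path and an O2-Hb distance of 0.97 Å.

How far have the bonds changed? A convention is needed here: the charges are IAO charges and the bond orders are of Wiberg's kind, in the IAO basis, at B3LYP-D3(BJ)/def2-SVP. By that count, Hb-Ha has made 36% of its change in bond order at the transition state. On the two new bonds, at the transition state, O2-Hb and C3-Ha are about equally far along. Over all three, the three forming and breaking bonds have made 29% of their change in bond order on average at the transition state. As for the course of the reaction, the path has a single stage, and along the path O2-Hb and C3-Ha change together.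

What about the polarization of the hydrogen molecule? The calculation puts -0.07 e on Ha at the transition state and 0.15 e on Hb. Between the molecules, partner A has given up 0.09 e of charge at the transition state.

Now to the energies, with their convention stated once: the level is ωB97M-V/def2-TZVP//B3LYP-D3(BJ)/def2-SVP in the gas phase and the energies are given in electronic energy, unless something else is named; a barrier is counted from the complex of the two partners. The calculation gives a 28.2 kcal/mol barrier in electronic energy above the complex of the two partners at ωB97M-V/def2-TZVP//B3LYP-D3(BJ)/def2-SVP in the gas phase. Beyond the saddle point it gives a reaction energy of -31.9 kcal/mol in electronic energy between the minima at the two ends of the path at ωB97M-V/def2-TZVP//B3LYP-D3(BJ)/def2-SVP in the gas phase. Where does the cost of reaching the saddle point lie? On that question, the electronic distortion energy of partner A at B3LYP-D3(BJ)/def2-SVP in the gas phase, 3.7 kcal/mol, is smaller than that of partner B, 20.4 kcal/mol.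

That leaves the four guesses, one at a time. On the height of the climb, the blind forecast of 35.0 kcal/mol for the barrier in electronic energy above the complex of the two partners at ωB97M-V/def2-TZVP//B3LYP-D3(BJ)/def2-SVP in the gas phase came out 6.8 kcal/mol too high. On the new bond to carbon, the blind forecast of 1.50 Å for C3-Ha at the transition state came out 0.18 Å too short. On the bond within the hydrogen molecule, the forecast of 1.03 Å for Hb-Ha came out 0.16 Å too long. On the place of the saddle point along the path, the blind forecast that the transition state would be central does not hold: the saddle point is early.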